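I look at what the forecaster looked at: `C[S:5]Cc1ccc(F)cc1.COC(=O)[CH2:7][Br:2]>>COC(=O)[CH2:7][S@@+:5](C)Cc1ccc(F)cc1.[Br-:2]`. The forecaster's first thought was that the sulfur lone pair should come in on the side opposite Br2. The forecaster pictured the three other groups on C7 lying roughly planar at the saddle point. I pause to name what is on the page.

The step drawn here, read from left to right, is a bimolecular alkylation of a sulfide by an alkyl halide to a sulfonium salt.

I sort the molecules: partner A is `C[S:5]Cc1ccc(F)cc1`, which bears S5, and partner B is `COC(=O)[CH2:7][Br:2]`, which bears Br2 and C7.

I read the drawing atom by atom. S5 carries a methyl group and a benzyl group. The ring of that benzyl group has a fluorine at the para position. C7 is a methylene carbon, joined to Br2 and to the carbonyl carbon of a methyl ester. The bond S5-C7 forms. The bond C7-Br2 breaks. Two neutral molecules go in, and a sulfonium cation and a bromide anion come out. That much is certain, so I commit to it.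

Now I follow the forecast. The forecaster judged that the sulfide should be an ordinary one, soft but unexceptional. The forecaster reasoned that the neighbouring carbonyl would lower the carbon-bromine antibonding orbital. It thought that C7 should be considerably more reactive than the carbon of a simple alkyl bromide. Bromide was expected to be a good leaving group. The forecaster argued that the continuum would stabilise the charge-separated transition state. With a neutral sulfide going to a cationic product, the forecaster expected a central transition state. Both partial bonds would be stretched at that point. C7-Br2 would stand beyond its length in partner B, and S5-C7 would stand beyond its length in the product. The forecaster expected the barrier to weigh the activated carbon and the good leaving group against the need to separate charge. It committed to one figure for that barrier and one length for each of the two bonds.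

Now the calculation, one item at a time. The path has a single stage. The saddle point has a single imaginary frequency of 395i cm-1.

I begin on the bromine side. The optimised path opens with C7-Br2 at 1.98 Å at the reactant end of the path. Then I move along it to C7-Br2 at 2.50 Å at the transition state. The forecast of 2.45 Å for C7-Br2 was 0.05 Å too short, which counts as a hit.

Now the sulfur side. The calculation places S5-C7 at 2.44 Å. The forecast of 2.35 Å for S5-C7 was 0.09 Å too short, which counts as a hit. The other end of the path has S5-C7 at 1.83 Å at the product end of the path.

Lengths are done, so I need one convention: bond orders are Wiberg bond orders in the IAO basis and charges are IAO charges, at B3LYP-D3(BJ)/ma-def2-SVP (with p functions on hydrogen). The saddle point carries S5-C7 with a bond order of 0.40 at the transition state and C7-Br2 with a bond order of 0.44. S5-C7 has made 41% of its change in bond order, and C7-Br2 has made 54% of its change in bond order. The two forming and breaking bonds have made 48% of their change in bond order on average. The same structure has a synchronicity of 0.86 at the transition state. The blind forecast that the transition state would be central holds: this is a central transition state.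

Where does the charge go? The path opens with a charge of 0.05 e on S5 at the reactant end of the path and a charge of -0.08 e on Br2. Then come a charge of 0.33 e on S5 at the transition state and a charge of -0.56 e on Br2. For the third atom I note a charge of -0.30 e on C7 at the reactant end of the path and a charge of -0.22 e on C7 at the transition state. Partner A has given up 0.41 e of charge at the transition state, and partner B has taken up 0.41 e of charge at the transition state.

Which orbitals face each other? I take the HOMO of partner A at -6.3 eV at B3LYP-D3(BJ)/ma-def2-SVP (with p functions on hydrogen) and the LUMO of partner B at -1.7 eV at B3LYP-D3(BJ)/ma-def2-SVP (with p functions on hydrogen). The gap from the HOMO of partner B to the LUMO of partner A at B3LYP-D3(BJ)/ma-def2-SVP (with p functions on hydrogen), 7.1 eV, is larger than the gap from the HOMO of partner A to the LUMO of partner B at B3LYP-D3(BJ)/ma-def2-SVP (with p functions on hydrogen), 4.6 eV.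

Energies come next, and I fix their terms: energies are given in electronic energy at ωB97M-V/def2-TZVP//B3LYP-D3(BJ)/ma-def2-SVP (with p functions on hydrogen) in a conductor-like polarizable continuum model of acetonitrile, unless something else is named, and a barrier is counted from the complex of the two partners; the geometries were optimised in that medium too. What does it cost to reshape the partners? The electronic distortion energy of partner B at B3LYP-D3(BJ)/ma-def2-SVP (with p functions on hydrogen) in a conductor-like polarizable continuum model of acetonitrile, 23.7 kcal/mol, is larger than that of partner A, 0.4 kcal/mol. Against that stands an electronic interaction energy of -17.0 kcal/mol between the two distorted partners at the transition state at B3LYP-D3(BJ)/ma-def2-SVP (with p functions on hydrogen) in a conductor-like polarizable continuum model of acetonitrile. The step as a whole comes to a reaction energy of -5.3 kcal/mol in electronic energy between the minima at the two ends of the path at ωB97M-V/def2-TZVP//B3LYP-D3(BJ)/ma-def2-SVP (with p functions on hydrogen) in a conductor-like polarizable continuum model of acetonitrile.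

One question is left: how high is the saddle point? The barrier in electronic energy above the complex of the two partners in a conductor-like polarizable continuum model of acetonitrile, always with the saddle point and the minima on both sides as optimised at B3LYP-D3(BJ)/ma-def2-SVP (with p functions on hydrogen), comes to 12.5 kcal/mol at B3LYP-D3(BJ)/ma-def2-SVP (with p functions on hydrogen), 12.1 kcal/mol at B3LYP-D3(BJ)/def2-TZVP, 18.5 kcal/mol at M06-2X/def2-TZVP, 19.9 kcal/mol at ωB97X-D/def2-TZVP and 19.5 kcal/mol at ωB97M-V/def2-TZVP. The blind forecast of 20.0 kcal/mol for the barrier in electronic energy above the complex of the two partners at ωB97M-V/def2-TZVP//B3LYP-D3(BJ)/ma-def2-SVP (with p functions on hydrogen) in a conductor-like polarizable continuum model of acetonitrile was 0.5 kcal/mol too high, which counts as a hit.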